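`Fc1ccc([N:2]=[N+:3]=[N-:5])cc1.CO[CH:1]=[CH2:7]>>CO[C@@H:1]1[N:2](c2ccc(F)cc2)[N:3]=[N:5][CH2:7]1`

`Fc1ccc([N:2]=[N+:3]=[N-:5])cc1.C[CH:1]=[CH2:7]>>C[C@H:1]1[N:2](c2ccc(F)cc2)[N:3]=[N:5][CH2:7]1`

The pair shown is made of two reactions of a single class: each time, from left to right as drawn, a 1,3-dipolar cycloaddition of an azide to an alkene.

The single change between the two drawings is the group on C1: a methoxy group in the methoxy member, a methyl group in the methyl member. On the left-hand side of each reaction stand two separate molecules. One, in both members, is the fluorophenyl azide: an aryl ring on N2 of the chain N2, N3, N5, with a formal plus charge on N3 and a formal minus charge on N5. The other is an alkene with a double bond between C1 and C7; C7 is a methylene end, and C1 carries one hydrogen and the varied group. On the right-hand side of each reaction stands one molecule, built on a five-membered ring of C1, N2, N3, N5 and C7. Two bonds form, N2-C1 and N5-C7. C1-C7 drops to a single bond, and so does N2-N3. The formal charges on N3 and N5 are gone. The varied group sits directly on C1, an atom whose bonds change, on both sides: on the alkene carbon at the left, and on the ring carbon bonded to N2 and C7 at the right. In the methoxy member an oxygen atom attaches it to C1, in the methyl member a carbon atom.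

Right-hand side less left-hand side, taken between the separate, relaxed molecules of the two sides: that is either member's reaction energy; reaction energies are ranked with their signs, the more negative being the lower, and not ranked at 1.0 kcal/mol or less apart; the level B3LYP-D3(BJ)/def2-SVP and electronic energy are common to the four reaction energies; the structures of reactants and products were optimised once, in the gas phase, and both media use them.

For the reaction energy in the gas phase the calculation returns -28.3 kcal/mol for the methoxy member and -28.3 kcal/mol for the methyl member: to the tenth the two values agree, too close to call.

Taken in a conductor-like polarizable continuum model of acetonitrile, the reaction energy is -29.4 kcal/mol in the methoxy member's case and -30.7 kcal/mol in the methyl member's: the methyl member is lower in reaction energy by 1.3 kcal/mol.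

The methyl member's reaction energy less the methoxy member's equals the energy of an exchange on paper, in which the methyl member's reaction runs forwards and the methoxy member's backwards.

Putting the conductor-like model of acetonitrile in place of the gas phase shifts the methoxy member's reaction energy by -1.1 kcal/mol and the methyl member's by -2.4 kcal/mol; the difference reads 0.0 kcal/mol in the gas phase and -1.3 kcal/mol in the conductor-like model of acetonitrile and so changes by 1.3 kcal/mol.

For this class the count runs over 837 pairs, which draw on 758 reactions: a pair's difference changes by a median of 0.5 kcal/mol, against 1.0 kcal/mol for a reaction energy alone, both as sizes; in eight pairs out of ten the change is 1.3 kcal/mol or less; a lower member can be named in the gas phase in 574 pairs: in the conductor-like model of acetonitrile the same member is lower in 505, the other in 8, and the call is too close in 61; this pair is one of the pairs counted for the class.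

Looking ahead to the next pair of this class, take the difference in the conductor-like model of acetonitrile to be its value in the gas phase: within 1.3 kcal/mol of that value eight times out of ten; the lower member stays the lower in 505 of 574 pairs that can be ranked; for a single reaction energy the median shift is 1.0 kcal/mol: at least twice a difference's 0.5 kcal/mol; whether the continuum model is right in itself, these counts do not say.

Held against that rule, this pair's difference changes by 1.3 kcal/mol, within the rule's 1.3 kcal/mol; the call is too close in the gas phase; in the conductor-like model of acetonitrile the lower reaction energy belongs to the methyl member.

How often such an estimate holds was counted on some computed cases of the class; for further cases it may hold less often.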